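In the step `C[C:1]#[N+:9][CH2-:4].CC(C)(Br)[CH:3]=[O:5]>>CC(C)(Br)[C@@H:3]1[C:1](C)=[N:9][CH2:4][O:5]1`, what shape does the transition state have, and where does it lie in energy?

The step drawn here, read from left to right, is a 1,3-dipolar cycloaddition of a nitrile ylide to a carbonyl group. Partner A is `[CH2-:4][N+:9]#[C:1]C`, which bears C1, C4 and N9, and partner B is `CC(C)(Br)[CH:3]=[O:5]`, which bears C3 and O5. In partner A, C1 carries a methyl group and is triply bonded to N9, N9 bears a formal positive charge, and C4 is a methylene end with a formal negative charge. In partner B, C3 is the carbonyl carbon, with one hydrogen, and its neighbour carries bromine and two methyl groups. The drawn product has no formal charges. It is a five-membered ring. Going round the ring, C3 is joined to C1, C1 is doubly bonded to N9, N9 is joined to C4, C4 to O5, and O5 back to C3. Two bonds form, C1-C3 and C4-O5, and C3-O5 drops to a single bond. C1 has to meet the carbonyl carbon and C4 the carbonyl oxygen in this one step.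

How long are these two contacts at the saddle point? The optimised saddle point has C1-C3 at 2.11 Å and C4-O5 at 2.53 Å at the transition state. For comparison, the ring carries C1-C3 measuring 1.53 Å at the product end of the path and C4-O5 measuring 1.43 Å.

Here, by bond order is meant the Wiberg bond order in the IAO basis, by charge the IAO charge, at B3LYP-D3(BJ)/def2-SVP. Which new bond has come further? The bond order of C1-C3 at the transition state, 0.38, is larger than that of C4-O5, 0.14. Put as progress, C1-C3 has covered 30% of the way to its product bond order at the transition state, and C4-O5 has covered 11% of the way to its product bond order. At the transition state, C4-O5 is less advanced than C1-C3, with a synchronicity of 0.54 at the transition state. The two forming bonds have made 21% of their change in bond order on average at the transition state, and the transition state is early. The bonds already present at these atoms show a C3-O5 bond order of 1.60 at the transition state and a C4-N9 bond order of 1.61.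

Which partner gives electrons? Partner A has given up 0.31 e of charge at the transition state, and partner B has taken up 0.31 e of charge at the transition state.

Now the energies. Unless something else is named, an energy here is an electronic energy at ωB97M-V/def2-TZVP on geometries from B3LYP-D3(BJ)/def2-SVP in the gas phase, and a barrier is counted from the separated molecules. How high is the barrier? The calculation gives a barrier of 1.3 kcal/mol in electronic energy above the complex of the two partners at ωB97M-V/def2-TZVP//B3LYP-D3(BJ)/def2-SVP in the gas phase. The same saddle point comes out with a barrier of -4.1 kcal/mol in electronic energy above the separated molecules at ωB97M-V/def2-TZVP//B3LYP-D3(BJ)/def2-SVP in the gas phase. Counted from the separated molecules this barrier is negative: the two first bind to a complex 5.4 kcal/mol below them, and the saddle point still lies below where they started.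

What does it cost to bend each partner into shape? The electronic distortion energy of partner B at B3LYP-D3(BJ)/def2-SVP in the gas phase, 10.5 kcal/mol, is larger than that of partner A, 7.4 kcal/mol. Opposing that cost stands an electronic interaction energy of -23.6 kcal/mol between the two distorted partners at the transition state at B3LYP-D3(BJ)/def2-SVP in the gas phase.

Where does the step end? The path closes with a -64.8 kcal/mol reaction energy in electronic energy between the separate, relaxed molecules of the two sides at ωB97M-V/def2-TZVP//B3LYP-D3(BJ)/def2-SVP in the gas phase.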